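`Cc1ccc(-[c:8]2[n:6][s:2][c:5](=O)[o:7]2)cc1`

On C8 of the five-membered ring sits a benzene ring that carries a methyl group para to C8; C5, the other ring carbon, carries an exocyclic carbonyl oxygen. Within the ring, C8 is flanked by N6 and O7, C5 is flanked by S2 and O7, and N6 is bonded to S2, which gives three heteroatoms beside the two carbons. The reaction as drawn is `Cc1ccc(-[c:8]2[n:6][s:2][c:5](=O)[o:7]2)cc1>>Cc1ccc([C:8]#[N+:6][S-:2])cc1.O=[C:5]=[O:7]`. The step drawn here, read from left to right, is a loss of carbon dioxide from a 1,3,4-oxathiazol-2-one to a nitrile sulfide. Two ring bonds are gone on the product side: C8-O7 breaks and S2-C5 breaks. These two bonds flank C5-O7, so the ring opens into two separate molecules. One is carbon dioxide, `O=[C:5]=[O:7]`, in which C5 is drawn with double bonds to O7 and to the oxygen that was exocyclic. The other is the nitrile sulfide `Cc1ccc([C:8]#[N+:6][S-:2])cc1`: C8 is drawn with a triple bond to N6, which bears a formal positive charge, and S2 is terminal, bonded to N6 alone and bearing a formal negative charge. Neither product holds a bond between atoms that are unbonded in the reactant `Cc1ccc(-c2nsc(=O)o2)cc1`. All energies are electronic energies in the gas phase; each reaction energy is taken between the separate, relaxed molecules of the two sides; one set of geometries, optimised at B3LYP-D3(BJ)/def2-SVP, serves both levels. The reaction energy of this step is 14.6 kcal/mol at B3LYP-D3(BJ)/def2-SVP, 21.7 kcal/mol at ωB97M-V/def2-TZVP; that is a shift of +7.1 kcal/mol. Within the class, over 261 counted steps, the same change of level shifts the reaction energy by +7.5 kcal/mol in the median, by +6.1 kcal/mol to +9.0 kcal/mol in eight of ten; among those counted, this step lies inside that span. For a further step of this class, its reaction energy at B3LYP-D3(BJ)/def2-SVP plus 7.5 kcal/mol stands for the one at ωB97M-V/def2-TZVP; 1.5 kcal/mol is the margin, that span's farthest reach from its median; such a margin covers the move from one level to the other and says nothing of the error left at the second. Worked on this step, 14.6 kcal/mol plus 7.5 kcal/mol makes 22.1 kcal/mol; the calculation at ωB97M-V/def2-TZVP has 21.7 kcal/mol; the two values lie 0.4 kcal/mol apart, inside the margin.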